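Which bonds have to be made and broken in `c1ccc(O[C:4](=[CH2:2])[N-:3][N+:9]#[C:1]c2ccccc2)cc1>>c1ccc(O[C:4]2=[N:3][N:9]=[C:1](c3ccccc3)[CH2:2]2)cc1`, and how high is the barrier of this step?

The one bond to be made is C1-C2, and no bond breaks outright; N3-C4, C1-N9 and C4-C2 stay in place and change their order. The step drawn here, read from left to right, is a 1,5-electrocyclisation of an N-vinyl nitrile imine.

Read the left-hand structure as an open chain of five atoms: C2, C4, N3, N9, C1. C2 is a methylene end with two hydrogens, joined to C4 by a double bond. C4 carries a phenoxy group through its oxygen and has a single bond to N3. N3 bears a formal negative charge and has a single bond to N9. N9 bears a formal positive charge and has a triple bond to C1. C1 carries a phenyl ring as its one other substituent and has no hydrogen. The two formal charges cancel, and the molecule as a whole is neutral. The two ends of the chain, C1 and C2, have no bond between them in the reactant.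

Now take the changes along the chain. C1-C2 forms between the two ends. C4-C2 drops to a single bond. N3-C4 rises to a double bond. C1-N9 goes from a triple bond to a double bond. The link between the two nitrogens is single on both sides of the arrow, and the phenoxy group and the phenyl ring stay on their carbons as drawn. Reactant and product hold the same atoms: one molecule rearranges, and nothing enters or leaves.

What is new in the product is a five-membered ring closed by C1-C2, with two carbon-nitrogen double bonds in it and no formal charges; C2 is now a ring methylene between C1 and C4.

B3LYP-D3(BJ)/def2-SVP for energies, geometries and harmonic frequencies alike, an ideal gas at 298.15 K and 1 atm; in this class one molecule passes through the saddle point, and barriers count from the reactant at its lowest located minimum. The Gibbs free energy of activation is the electronic barrier plus the changes in zero-point energy and thermal enthalpy, plus the entropy term, which is minus the temperature times the change in entropy. This reaction's barrier: 18.5 kcal/mol in electronic energy, 18.4 kcal/mol in free energy; the correction is -0.1 kcal/mol. In the 99 reactions counted for this class the median correction is +0.7 kcal/mol, four in five from -0.1 kcal/mol to +1.2 kcal/mol; here it lies at the lower end of that range. Among these reactions a correction of +0.7 kcal/mol brought the electronic barrier to the one in free energy, within a margin of 0.8 kcal/mol, in at least four cases in five. 18.5 kcal/mol plus 0.7 kcal/mol makes 19.2 kcal/mol; computed: 18.4 kcal/mol; the gap, 0.8 kcal/mol, lies inside the margin.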